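I start with the drawing: `CC/[CH:4]=[N+:9](/C)[O-:7].CS[C:5]#[C:3]C>>CC[C@@H:4]1[N:9](C)[O:7][C:3](C)=[C:5]1SC`. On the left, C4 carries an ethyl group and one hydrogen, and it is double-bonded to N9. N9 carries a methyl group and O7. N9 has a positive formal charge, and O7 a negative one. In the other molecule, C3 carries a methyl group and C5 carries a methylthio group. C5 and C3 share a triple bond.

As drawn, from left to right, this step is a 1,3-dipolar cycloaddition of a nitrone to an alkyne.

Now the bonds. Two bonds form, C4-C5 and O7-C3. On the right they close a five-membered ring of C4, C5, C3, O7 and N9. C4-N9 drops to a single bond. C5-C3 is triple on the left and double on the right. The methylthio group stays on C5, now bonded to C4. The methyl group stays on C3, now bonded to O7.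

That is all the drawing tells me. Two questions stay open. How high is the barrier? How far does that number differ from level to level?

I fix the geometry next. The saddle point and the minima on both sides were optimised at B3LYP-D3(BJ)/def2-SVP. Every other level here is a single point on those structures.

Energies are given in electronic energy at B3LYP-D3(BJ)/def2-SVP in the gas phase and a barrier is counted from the separated molecules, unless something else is named.

The calculation gives a barrier of 6.9 kcal/mol above the separated molecules, in electronic energy at B3LYP-D3(BJ)/def2-SVP in the gas phase. For the step as a whole it has a reaction energy that comes to -51.1 kcal/mol between the separate, relaxed molecules of the two sides, in electronic energy at B3LYP-D3(BJ)/def2-SVP in the gas phase. I note both and move on.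

Two of the other levels share a functional. I take those in a row, one basis set and then the other. I begin with M06-2X/6-311+G(d,p).

This single point yields a barrier of 11.2 kcal/mol above the separated molecules, in electronic energy at M06-2X/6-311+G(d,p)//B3LYP-D3(BJ)/def2-SVP in the gas phase. The two sides of the step stand at a reaction energy that comes to -50.8 kcal/mol between the separate, relaxed molecules of the two sides, in electronic energy at M06-2X/6-311+G(d,p)//B3LYP-D3(BJ)/def2-SVP in the gas phase. What is the shift against the level of the geometry? In electronic energy in the gas phase, the change from B3LYP-D3(BJ)/def2-SVP to M06-2X/6-311+G(d,p)//B3LYP-D3(BJ)/def2-SVP raises the barrier, counted from the separated molecules, by 4.3 kcal/mol.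

Now the other basis set, M06-2X/def2-TZVP. I ask the same three things again.

Here the saddle point comes out with a barrier of 13.4 kcal/mol above the separated molecules, in electronic energy at M06-2X/def2-TZVP//B3LYP-D3(BJ)/def2-SVP in the gas phase. For the two sides I have a reaction energy that comes to -48.0 kcal/mol between the separate, relaxed molecules of the two sides, in electronic energy at M06-2X/def2-TZVP//B3LYP-D3(BJ)/def2-SVP in the gas phase. And the shift? In electronic energy in the gas phase, the change from B3LYP-D3(BJ)/def2-SVP to M06-2X/def2-TZVP//B3LYP-D3(BJ)/def2-SVP raises the barrier, counted from the separated molecules, by 6.5 kcal/mol.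

One level remains, PBE0-D3(BJ)/def2-TZVP. I go through it the same way.

The computed saddle point now stands at a barrier of 9.8 kcal/mol above the separated molecules, in electronic energy at PBE0-D3(BJ)/def2-TZVP//B3LYP-D3(BJ)/def2-SVP in the gas phase. The step as a whole has a reaction energy that comes to -51.9 kcal/mol between the separate, relaxed molecules of the two sides, in electronic energy at PBE0-D3(BJ)/def2-TZVP//B3LYP-D3(BJ)/def2-SVP in the gas phase. Last, the shift. In electronic energy in the gas phase, the change from B3LYP-D3(BJ)/def2-SVP to PBE0-D3(BJ)/def2-TZVP//B3LYP-D3(BJ)/def2-SVP raises the barrier, counted from the separated molecules, by 2.9 kcal/mol.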